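`FC(F)(F)/[CH:6]=[CH:4]/[CH:7]=[CH2:9].O=C1C=C(Br)C(=O)[CH:5]=[CH:1]1`

What has to be made? C9-C5 and C6-C1 are the new bonds, and neither exists in the two separate molecules. What has to be broken? No bond breaks outright, yet four bonds change order: C9-C7 drops to a single bond, C4-C6 drops to a single bond, C5-C1 drops to a single bond, and C7-C4 rises to a double bond. Which atoms are these? C9 is the methylene end of the open chain `[CH2:9]=[CH:7]/[CH:4]=[CH:6]/C(F)(F)F`, and C6, at its other end, carries the trifluoromethyl group. C7 and C4 are the two inner carbons of that chain, joined by a single bond as drawn. C5 and C1 are the carbons of the unsubstituted double bond of `O=C1[CH:1]=[CH:5]C(=O)C(Br)=C1`, whose bromine stands on the other carbon-carbon double bond of the ring. In the product `O=C1C=C(Br)C(=O)[C@@H:5]2[CH2:9][CH:7]=[CH:4][C@@H:6](C(F)(F)F)[C@H:1]12`, C5, C9, C7, C4, C6 and C1 make up a new six-membered ring.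

The step drawn here, read from left to right, is a Diels-Alder reaction.

What a drawing can tell stops here: a drawing carries no energy. Where was the saddle point found? The saddle point and the minima on both sides were optimised at B3LYP-D3(BJ)/def2-SVP, and every other level named below is a single point on those geometries. At the saddle point the reacting atoms form a ring of six atoms, and the arrangement is exo. Two things stay open. How much does the barrier depend on the level at which the energy is taken? And does the reaction energy depend on it too?

Every energy needs its convention. Here the level is B3LYP-D3(BJ)/def2-SVP in the gas phase and the energies are given in electronic energy, unless something else is named; a barrier is counted from the separated molecules.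

What happens when only the basis set is changed? Set against B3LYP-D3(BJ)/def2-SVP, B3LYP-D3(BJ)/def2-TZVP//B3LYP-D3(BJ)/def2-SVP raises the barrier, counted from the separated molecules, by 5.1 kcal/mol, both in electronic energy in the gas phase. And with another functional on that basis set? Set against B3LYP-D3(BJ)/def2-SVP, M06-2X/def2-TZVP//B3LYP-D3(BJ)/def2-SVP raises the barrier, counted from the separated molecules, by 7.0 kcal/mol, both in electronic energy in the gas phase. A third functional must face the same test. Set against B3LYP-D3(BJ)/def2-SVP, ωB97M-V/def2-TZVP//B3LYP-D3(BJ)/def2-SVP raises the barrier, counted from the separated molecules, by 7.5 kcal/mol, both in electronic energy in the gas phase. And a fourth? Set against B3LYP-D3(BJ)/def2-SVP, ωB97X-D/def2-TZVP//B3LYP-D3(BJ)/def2-SVP raises the barrier, counted from the separated molecules, by 9.1 kcal/mol, both in electronic energy in the gas phase.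

Those are differences, and a difference needs its end points. What are the barriers themselves, in the same order of levels? On the geometries optimised at B3LYP-D3(BJ)/def2-SVP, the saddle point's and those of the minima on both sides, the barrier in electronic energy above the separated molecules in the gas phase comes to 12.0 kcal/mol at B3LYP-D3(BJ)/def2-SVP, 17.2 kcal/mol at B3LYP-D3(BJ)/def2-TZVP, 19.1 kcal/mol at M06-2X/def2-TZVP, 19.5 kcal/mol at ωB97M-V/def2-TZVP and 21.2 kcal/mol at ωB97X-D/def2-TZVP.

One quantity remains to be asked for at each level: what separates the two sides of the reaction? The starting figure is a reaction energy in electronic energy between the separate, relaxed molecules of the two sides at B3LYP-D3(BJ)/def2-SVP in the gas phase that comes to -45.1 kcal/mol. The change of basis set brings a reaction energy in electronic energy between the separate, relaxed molecules of the two sides at B3LYP-D3(BJ)/def2-TZVP//B3LYP-D3(BJ)/def2-SVP in the gas phase that comes to -35.2 kcal/mol. The next name gives a reaction energy in electronic energy between the separate, relaxed molecules of the two sides at M06-2X/def2-TZVP//B3LYP-D3(BJ)/def2-SVP in the gas phase that comes to -43.3 kcal/mol. Then comes a reaction energy in electronic energy between the separate, relaxed molecules of the two sides at ωB97M-V/def2-TZVP//B3LYP-D3(BJ)/def2-SVP in the gas phase that comes to -46.2 kcal/mol. The sequence closes with a reaction energy in electronic energy between the separate, relaxed molecules of the two sides at ωB97X-D/def2-TZVP//B3LYP-D3(BJ)/def2-SVP in the gas phase that comes to -44.5 kcal/mol.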